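A: The step on the board: `CC[C:3](=O)[O:2]/[CH:1]=[N:7]/c1cccc(Cl)c1>>CC[C:3](=O)[N:7](c1cccc(Cl)c1)[CH:1]=[O:2]`.

A: The forecaster thought straight away that O2 would hand the propanoyl group over to N7 in one intramolecular move.

B: What can be read off the drawing before any reasoning starts?

A: In the reactant C1 carries one hydrogen, a single bond to O2 and a double bond to N7. C3 carries the ethyl group and the carbonyl oxygen, and N7 carries the chlorophenyl ring. In the product N7 is bonded to the ring, to C1 and to C3. N7-C3 forms and O2-C3 breaks, while C1-O2 rises to a double bond and C1-N7 drops to a single bond.

B: How was N7 supposed to reach C3?

A: The forecaster reasoned that N7 could get there only through a cyclic arrangement of O2, C1, N7 and C3. It pictured N7 attacking C3 with O2-C3 lengthening in the same motion.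

B: And the height of that pass?

A: The forecaster argued that the chlorophenyl ring would draw density from N7 and leave it a modest nucleophile. It also reasoned that the ethyl group on C3 would slightly disfavour the attack. Unfavourable angles at C1 and C3 should add to the cost. All of this was thought to raise the barrier, and the forecaster settled on a figure for it.

B: What shape of saddle point came out of that reasoning?

A: The forecaster pictured a fairly symmetric arrangement with N7-C3 somewhat longer than O2-C3. It assumed a length for each of the two bonds. It concluded that the transition state would be central.

B: What does the step count as?

A: The step drawn here, read from left to right, is a Mumm rearrangement.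

B: Does the calculation locate a saddle point for it?

A: It does, with a single imaginary frequency of 327i cm-1.

B: What moves in that mode?

A: N7-C3 makes up 37% of the stretching of the two forming and breaking bonds in the imaginary mode, and O2-C3 makes up 63% of the stretching of the two forming and breaking bonds in the imaginary mode.

B: Which distances does the optimised structure have?

A: For the bond that forms, the saddle point carries an N7-C3 distance of 1.94 Å at the transition state. The forecast of 2.00 Å for N7-C3 was 0.06 Å too long, which counts as a hit.

B: And the bond that breaks?

A: The path opens with an O2-C3 distance of 1.41 Å at the reactant end of the path and arrives at an O2-C3 distance of 1.84 Å at the transition state. The forecast of 1.80 Å for O2-C3 was 0.04 Å too short, which counts as a hit.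

B: How do the two ends compare in energy, and how high is the pass?

A: Unless the sentence names something else, read every energy as electronic energy at ωB97M-V/def2-TZVP on geometries from B3LYP-D3(BJ)/def2-SVP in the gas phase and every barrier as measured from the reactant at its lowest located minimum. The calculation finds a reaction energy of -11.4 kcal/mol at ωB97M-V/def2-TZVP//B3LYP-D3(BJ)/def2-SVP in the gas phase, in electronic energy, between the reactant and the product, each at its lowest located minimum. For the climb it arrives at a 24.4 kcal/mol barrier at ωB97M-V/def2-TZVP//B3LYP-D3(BJ)/def2-SVP in the gas phase, in electronic energy, above the reactant at its lowest located minimum. The blind forecast of 30.0 kcal/mol for the barrier in electronic energy above the reactant at its lowest located minimum at ωB97M-V/def2-TZVP//B3LYP-D3(BJ)/def2-SVP in the gas phase was 5.6 kcal/mol too high.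

B: Now the electrons.

A: By bond order is meant the Wiberg bond order in the IAO basis, by charge the IAO charge, at B3LYP-D3(BJ)/def2-SVP. The saddle point has an N7-C3 bond order of 0.39 at the transition state beside an O2-C3 bond order of 0.41. Around C1 it has a C1-O2 bond order of 1.39 and a C1-N7 bond order of 1.50.

B: What happens to the charges on the way up?

A: The computed path has O2 with a charge of -0.32 e at the reactant end of the path and then O2 with a charge of -0.42 e at the transition state. Next to that stands N7 with a charge of -0.32 e at the reactant end of the path and then N7 with a charge of -0.29 e at the transition state. The carbonyl carbon has C3 with a charge of 0.53 e at the reactant end of the path and then C3 with a charge of 0.50 e at the transition state.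

B: How far along the path does the saddle point stand?

A: N7-C3 has made 37% of its change in bond order, and O2-C3 has made 55% of its change in bond order. On average the two forming and breaking bonds stand at 46% of their change in bond order. The blind forecast that the transition state would be central holds: the saddle point is central.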